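`C[B:6](C)[C@H:9]1[CH:8]=[CH:3][CH:5]=[C:2]1C1CC1>>C[B:6](C)[C@@H:8]1[CH:9]=[C:2](C2CC2)[CH:5]=[CH:3]1`

`C[B:6](C)[C@H:9]1[CH:8]=[CH:3][CH:5]=[C:2]1c1ccncc1>>C[B:6](C)[C@@H:8]1[CH:9]=[C:2](c2ccncc2)[CH:5]=[CH:3]1`

Taken from left to right as drawn, the one reaction is a [1,5]-sigmatropic shift of a boryl group around a cyclopentadiene ring and so is the other.

The single change between the two structures is the group on C2: a cyclopropyl group in the cyclopropyl member; in the 4-pyridyl member, a 4-pyridyl group, bonded through the ring carbon opposite the nitrogen. On the left-hand side of each reaction stands a cyclopentadiene ring of C9, C8, C3, C5 and C2, with a dimethylboryl group on C9; its boron is B6. On the right-hand side stands an isomer with that boryl group on C8. For both members the right-hand side has the new bond B6-C8, and B6-C9 is lost. In the ring, C9-C2 rises to a double bond and C3-C5 rises to a double bond, while C8-C3 drops to a single bond and C5-C2 drops to a single bond. The varied group stands on C2 on both sides, and C2 is itself an atom whose ring bonds change. On the left-hand side C2 is bonded to C9, the boron-bearing carbon, so the group's carbon is next to it. On the right-hand side C9 stands between C2 and the boron-bearing C8, which puts C2 one atom removed from that carbon.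

In the solvent model no structure is relaxed again: reactants and products stand as optimised in the gas phase; one definition serves both members: right-hand side less left-hand side, taken between the reactant and the product, each at its lowest located minimum; two reaction energies within 1.0 kcal/mol of each other are too close to call; otherwise the more negative one is named as the lower; the four reaction energies are electronic energies, computed at B3LYP-D3(BJ)/def2-SVP.

Taken in the gas phase, the reaction energy is 1.1 kcal/mol in the cyclopropyl member's case and 2.7 kcal/mol in the 4-pyridyl member's: the cyclopropyl member is lower in reaction energy by 1.6 kcal/mol.

In a conductor-like polarizable continuum model of acetonitrile the cyclopropyl member shows a reaction energy of 1.3 kcal/mol, the 4-pyridyl member one of 2.9 kcal/mol: the cyclopropyl member is lower in reaction energy by 1.6 kcal/mol.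

Run the 4-pyridyl member's reaction forwards and the cyclopropyl member's backwards, on paper: the energy of that exchange is the 4-pyridyl member's reaction energy less the cyclopropyl member's.

Putting the conductor-like model of acetonitrile in place of the gas phase shifts the cyclopropyl member's reaction energy by +0.2 kcal/mol and the 4-pyridyl member's by +0.2 kcal/mol; the difference is +1.6 kcal/mol both times: unchanged to the tenth.

In this class, where 65 pairs of 50 reactions are counted, the median shift of a reaction energy is 0.2 kcal/mol in size, the median change of a difference 0.3 kcal/mol; eight in ten differences change by 0.9 kcal/mol or less; a lower member is named in the gas phase in 47 pairs; in the conductor-like model of acetonitrile that member stays lower in 46, gives way in none, and the call is too close in 1; this pair is part of that count.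

On a further pair from this class, take the difference in the conductor-like model of acetonitrile to be its value in the gas phase: within 0.9 kcal/mol of that value eight times out of ten; of the 47 ranked pairs the ranking survives in 46; for a single reaction energy the median shift, 0.2 kcal/mol, is not above the 0.3 kcal/mol by which a difference changes; the accuracy of the continuum model is not what these counts test.

In this pair the difference is the same to the tenth at both settings, within the rule's 0.9 kcal/mol; in the gas phase as in the conductor-like model of acetonitrile, the lower reaction energy belongs to the cyclopropyl member.

How often such an estimate holds was counted on some computed cases of the class; for further cases it may hold less often.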